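On seeing `c1(-n2c(=O)c([c:2]([O-:1])c3c2cccc3)C)ccccc1.c1cc(ccc1[CH2:4][Br:8])F>>c1c([CH2:4][O:1][c:2]2c3c(cccc3)n(c(=O)c2C)-c2ccccc2)ccc(c1)F.[Br-:8]`, the forecaster pictured O1 attacking C4 from the back side in one step, with bromide leaving. The drawing shows a displacement of halide from an alkyl halide by an aryloxide.

What can be read off the drawing? O1 carries the formal negative charge and sits on C2 of the ring, and a methyl group stands on the neighbouring ring carbon. C4 is a methylene carbon between the fluorinated ring and Br8. O1-C4 is the new bond, and C4-Br8 breaks.

How aggressive is that oxygen? The forecaster reasoned that its charge would spread through C2 into the ring and the lactam carbonyl. It expected a nucleophile much less aggressive than a simple alkoxide. And how willing is the other partner? The forecaster judged the electrophile favourable. It expected the aromatic ring next to C4 to stabilise the transition state and bromide to be a good leaving group.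

What, then, of the barrier? The forecaster assumed that delocalised charge would raise it somewhat above that of a localised oxide. It judged that the free energy correction should be small because both states would be associated. How far should each bond have changed? The forecaster expected a moderately exothermic step. It expected a transition state slightly early to central. The forecaster guessed a barrier and a length for each of the two bonds.

What can test all this? Both geometries and energies were produced by a neural network potential named OrbMol v2. Gas-phase free energy (low modes treated after Grimme, 298 K, 1 atm) is meant, measured from the two partners' complex, unless noted.

How high is the step? This reaction has a 15.7 kcal/mol barrier. The blind guess of 11.0 kcal/mol for the barrier turned out 4.7 kcal/mol too low. The path was traced from one starting conformer.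

What angle do the three reacting atoms make? The saddle point has an angle O1-C4-Br8 of 164° in the transition structure.

What do the bonds themselves look like there? Bond orders (Wiberg) and charges are from GFN2-xTB. The two bonds that change at C4 show a bond order of 0.29 for O1-C4 in the transition state and a bond order of 0.45 for C4-Br8. At the oxygen's other bond the computation gives a bond order of 1.33 for C2-O1.

Where does the charge go? The substrate has given up charge at the saddle point, and the fluorobenzyl bromide has taken up charge at the saddle point.

How long is the forming bond O1-C4? Computed lengths are O1-C4 at 1.46 Å at the product end and O1-C4 at 2.05 Å at the transition state. The guess of 2.02 Å for O1-C4 came out 0.03 Å too short.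

And what of the leaving bromine? For this bond the optimised structures have C4-Br8 at 1.98 Å at the reactant end and C4-Br8 at 2.50 Å in the transition structure. The forecast of 2.35 Å for C4-Br8 turned out 0.15 Å too short. The potential was fitted to ωB97M-V with def2-TZVPD.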